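`C[C:1](=[O:7])[C:6](C1OCCO1)=[C:8]=[O:2].C[CH:10]=[O:9]>>C[C:1]1=[C:6](C2OCCO2)[C:8](=[O:2])[O:9][C@@H:10](C)[O:7]1`

`C[C:1](=[O:7])[C:6](C1OCCO1)=[C:8]=[O:2].[CH2:10]=[O:9]>>C[C:1]1=[C:6](C2OCCO2)[C:8](=[O:2])[O:9][CH2:10][O:7]1`

Taken from left to right as drawn, each of the two reactions is a [4+2] cycloaddition of an alpha-oxoketene with a carbonyl compound to a 1,3-dioxin-4-one.

The single change between the two reactions is on C10: the methyl member has a methyl group there, and the hydrogen member has a hydrogen in its place. Each left-hand side holds two molecules. The alpha-oxoketene is common to both members: C1 is the carbonyl carbon of an acetyl group, with O7 as its oxygen, and it is bonded to C6, which is double-bonded to the ketene carbon C8. The carbonyl compound has C10 double-bonded to O9; it is acetaldehyde in the methyl member and formaldehyde in the hydrogen member. Each right-hand side holds one molecule, built on a six-membered ring of O7, C1, C6, C8, O9 and C10. For both members, O7-C10 and C8-O9 are the new bonds. O7-C1, C6-C8 and C10-O9 each drop to a single bond, and C1-C6 rises to a double bond. No pair of bonded atoms comes apart entirely. The changed group stands directly on C10, an atom whose bonds change, on both sides of the reaction. On the left, C10 is the carbonyl carbon; on the right, it is the ring carbon between O7 and O9.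

The structures of reactants and products were optimised once, at B3LYP-D3(BJ)/def2-SVP, and both levels use them; only the level changes; the reaction energies stay electronic and in the gas phase; which member has the lower, that is the more negative, reaction energy is said only for differences above 1.0 kcal/mol; right-hand side less left-hand side, taken between the separate, relaxed molecules of the two sides: that is either member's reaction energy.

The reaction energies at M06-2X/def2-TZVP are -35.1 kcal/mol (the methyl member) and -37.9 kcal/mol (the hydrogen member); the hydrogen member's reaction energy is the lower of the two, by 2.8 kcal/mol.

At ωB97M-V/def2-TZVP the methyl member shows a reaction energy of -33.3 kcal/mol, the hydrogen member one of -35.5 kcal/mol; the two differ by 2.2 kcal/mol, with the hydrogen member the lower.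

The difference, the hydrogen member's reaction energy less the methyl member's, is itself a reaction energy: that of a formal exchange, the hydrogen member's reaction run forwards and the methyl member's run backwards.

Between M06-2X/def2-TZVP and ωB97M-V/def2-TZVP the shifts in reaction energy are +1.8 kcal/mol for the methyl member, +2.4 kcal/mol for the hydrogen member: the difference goes from -2.8 kcal/mol to -2.2 kcal/mol, a change of 0.6 kcal/mol.

For 828 counted pairs from 470 reactions of the class, by size, reaction energies shift by 1.9 kcal/mol in the median and differences change by 0.3 kcal/mol; eight in ten differences change by no more than 0.5 kcal/mol; a lower member is named at M06-2X/def2-TZVP in 571 pairs; at ωB97M-V/def2-TZVP that member stays lower in 531, gives way in none, and the call is too close in 40; this pair is one of the pairs counted for the class.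

Looking ahead to the next pair of this class, the difference at ωB97M-V/def2-TZVP can be put equal to the one at M06-2X/def2-TZVP, a rule that is off by 0.5 kcal/mol or less eight times out of ten; the ranking is kept in 531 of 571 ranked pairs; single reaction energies are shifted at least twice as much, 1.9 kcal/mol against 0.3 kcal/mol in the median; the 0.5 kcal/mol reflects how the differences scatter, not how accurate either level is.

This pair: a change of 0.6 kcal/mol in the difference, outside the 0.5 kcal/mol that covers eight pairs in ten; at M06-2X/def2-TZVP as at ωB97M-V/def2-TZVP, the lower reaction energy belongs to the hydrogen member.

How often such an estimate holds was counted on some computed cases of the class; for further cases it may hold less often.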